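`C[C:8]#[N:5].C[CH:6](O)[CH:9](C)C`

Four bonds to hydrogen carry this step: C8-H9 forms and N5-H6 forms, while C9-H9 breaks and C6-H6 breaks. The two hydrogens leave neighbouring carbons of the alcohol `C[CH:6](O)[CH:9](C)C` and arrive at the two ends of the cyano group of `C[C:8]#[N:5]`. As drawn, C6-C9 rises to a double bond, and C8-N5, a triple bond at the start, is a double bond at the end. The products are the imine `C/[CH:8]=[N:5]/[H]` and the enol `C[C:6](O)=[C:9](C)C`. At the saddle point the reacting atoms C8, N5, H6, C6, C9 and H9 form a ring of six atoms.

The saddle point and the minima on both sides were optimised at B3LYP-D3(BJ)/def2-SVP in the gas phase; every other level enters as a single point on those structures. A barrier quoted for such a hydrogen transfer is always a barrier at some level. By how much does the number for this one saddle point differ when the level is exchanged? And what is the share of the dispersion term at the level of the geometries?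

A convention is needed before any energy is given: what follows is electronic energy at B3LYP-D3(BJ)/def2-SVP in the gas phase wherever nothing else is named, with each barrier counted from the separated molecules.

The dispersion term comes up for discussion at the outset, as it separates two levels that share everything else: at B3LYP-D3(BJ)/def2-SVP, in electronic energy, the D3(BJ) dispersion term lowers the barrier, counted from the separated molecules, by 5.2 kcal/mol. Next stands the first of the two levels with the triple-zeta basis set: in electronic energy in the gas phase, the change from B3LYP-D3(BJ)/def2-SVP to M06-2X/def2-TZVP//B3LYP-D3(BJ)/def2-SVP raises the barrier, counted from the separated molecules, by 13.1 kcal/mol. For the second of them, in electronic energy in the gas phase, the change from B3LYP-D3(BJ)/def2-SVP to ωB97M-V/def2-TZVP//B3LYP-D3(BJ)/def2-SVP raises the barrier, counted from the separated molecules, by 12.1 kcal/mol.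

With the shifts stated, the barriers themselves can be set out in the same sequence of levels. The optimisation level itself yields a 46.9 kcal/mol barrier in electronic energy above the separated molecules at B3LYP-D3(BJ)/def2-SVP in the gas phase. Leaving out the dispersion term, the calculation finds a 52.1 kcal/mol barrier in electronic energy above the separated molecules at B3LYP/def2-SVP//B3LYP-D3(BJ)/def2-SVP in the gas phase. The single point that comes next has a 60.0 kcal/mol barrier in electronic energy above the separated molecules at M06-2X/def2-TZVP//B3LYP-D3(BJ)/def2-SVP in the gas phase. The remaining single point returns a 59.1 kcal/mol barrier in electronic energy above the separated molecules at ωB97M-V/def2-TZVP//B3LYP-D3(BJ)/def2-SVP in the gas phase.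

What of the energy balance between the two sides, taken through the same levels? The geometry's own level provides a reaction energy of 13.3 kcal/mol in electronic energy between the separate, relaxed molecules of the two sides at B3LYP-D3(BJ)/def2-SVP in the gas phase. Stripped of the dispersion term, the result is a reaction energy of 12.4 kcal/mol in electronic energy between the separate, relaxed molecules of the two sides at B3LYP/def2-SVP//B3LYP-D3(BJ)/def2-SVP in the gas phase. The third level in the sequence supplies a reaction energy of 17.3 kcal/mol in electronic energy between the separate, relaxed molecules of the two sides at M06-2X/def2-TZVP//B3LYP-D3(BJ)/def2-SVP in the gas phase. The series closes with a reaction energy of 16.6 kcal/mol in electronic energy between the separate, relaxed molecules of the two sides at ωB97M-V/def2-TZVP//B3LYP-D3(BJ)/def2-SVP in the gas phase.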